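Which bonds have to be made in `[CH:9]#[N+:2][CH2-:7].C[C:8]#[C:6]c1ccoc1>>C[C:8]1=[C:6](c2ccoc2)[CH:9]=[N:2][CH2:7]1`? Two of them, C9-C6 and C7-C8. And which has to be broken? None outright as drawn: C6-C8 is a triple bond on the left and a double bond on the right. The step drawn here, read from left to right, is a 1,3-dipolar cycloaddition of a nitrile ylide to an alkyne. What are the two molecules? `[CH:9]#[N+:2][CH2-:7]` is the nitrile ylide: C9 carries one hydrogen and a triple bond to N2, N2 has the formal plus charge, and N2 is joined to C7, a methylene end with the formal minus charge. `C[C:8]#[C:6]c1ccoc1` is the alkyne, and you can tell its two ends apart: C8 carries a methyl group, and C6 carries a furan ring, attached through a ring carbon that has no bond to the oxygen. What do you get? `C[C:8]1=[C:6](c2ccoc2)[CH:9]=[N:2][CH2:7]1` holds a new five-membered ring with a carbon-nitrogen double bond in it: C6 bears the furan ring and is bonded to C9, while C8 bears the methyl group and is bonded to C7. Geometries from B3LYP-D3(BJ)/def2-SVP; on them electronic energies in the gas phase, barriers from the separated molecules. +2.1 kcal/mol: by so much this step's barrier moves from B3LYP-D3(BJ)/def2-SVP, 10.2 kcal/mol, to ωB97M-V/def2-TZVP, 12.3 kcal/mol. Of its class 143 steps are computed alike: for them that move has a median of +2.8 kcal/mol, and eight of ten lie between +2.2 kcal/mol and +3.5 kcal/mol: this step lies under the lower end of that span. To estimate the barrier at ωB97M-V/def2-TZVP of a next step computed alike, take its barrier at B3LYP-D3(BJ)/def2-SVP, add the median of the class and keep 0.7 kcal/mol as allowance; eight of ten or more of the counted steps lay inside. This step's own two misses: 2.1 kcal/mol with nothing added, 0.7 kcal/mol with the median added (13.0 kcal/mol against 12.3 kcal/mol); the second is within the allowance; the allowance is the longer of the span's two sides from the median, so a step beyond the end nearer the median can still lie within the allowance. This step is itself among the 143 steps counted.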